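`C[N-:6][N+:9]#[C:7]C(F)(F)F.[CH:5]#[CH:8]`

Which bonds must you make and break to join C5 and C8 to C7 and N6? Start from the step as drawn: `C[N-:6][N+:9]#[C:7]C(F)(F)F.[CH:5]#[CH:8]>>C[n:6]1[n:9][c:7](C(F)(F)F)[cH:5][cH:8]1`. As drawn, from left to right, this step is a 1,3-dipolar cycloaddition of a nitrile imine to an alkyne.

What are the two molecules? The nitrile imine is a chain of C7, N9 and N6: C7 has a triple bond to N9, N9 bears a formal positive charge and N6 bears a formal negative charge. What sits at the ends of that chain? C7 carries a trifluoromethyl group, and N6 carries a methyl group. The alkyne is ethyne, with C5 and C8 joined by a triple bond and one hydrogen on each carbon.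

Which bonds are new? C7-C5 forms, and N6-C8 forms. Does any bond break? As drawn, none does. What becomes of the two triple bonds? C7-N9 and C5-C8 are each drawn as a bond of the ring in the product. And what is that product? It is a pyrazole, a five-membered ring running N6, N9, C7, C5, C8, and you will find no formal charge on it.

The level is B3LYP-D3(BJ)/def2-SVP throughout, and the kind of energy is electronic; barriers are heights above the separated molecules; every structure stays as optimised in the gas phase; a solvent model changes the energy alone. This step's barrier stands at 3.2 kcal/mol in the gas phase and at 5.5 kcal/mol in a conductor-like polarizable continuum model of acetonitrile; the shift with the change of medium is +2.3 kcal/mol. Across the 341 steps counted in this class, a median shift of +2.1 kcal/mol is found, and a span of +1.3 kcal/mol to +3.1 kcal/mol for eight of ten; this step, itself counted, lies within that span. With a further step of the class in view, to get the barrier in the conductor-like model of acetonitrile, add 2.1 kcal/mol to the one in the gas phase; the margin that goes with the estimate is 1.0 kcal/mol, the farthest that the span runs from its median; the margin takes up the spread of the shift: how near a continuum model comes to a real solvent is another matter. Worked through for this step, 3.2 kcal/mol plus 2.1 kcal/mol equals 5.3 kcal/mol; the calculation in the conductor-like model of acetonitrile gives 5.5 kcal/mol, so that 0.2 kcal/mol lies between the two, inside the margin; the barrier in the gas phase, left as it is, lies 2.3 kcal/mol from the value computed in the conductor-like model of acetonitrile.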